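What stands between this aryl radical and its new ring? Here is the reaction as drawn: `C1N(CC[C@H]1NC(=O)OC(C)(C)C)[C@@H](c1cc(c[c:7]c1OC[CH:2]=[CH2:8])OC)c1ccncc1>>[C@@H](N1CC[C@@H](NC(OC(C)(C)C)=O)C1)(c1ccncc1)c1c2[c:7]([CH2:8][CH:2]CO2)cc(c1)OC`

The drawing shows a closure of a six-membered ring by an aryl radical on an allyl group.

Read the labels with care. C7 is the ring carbon with the open valence, and it carries no hydrogen. Its neighbour in the ring holds the oxygen of the allyl group. A methylene group joins that oxygen to C2, and C2 is double-bonded to C8, the terminal carbon.

What has to change? One bond forms, C8-C7. The C8-C2 double bond falls to a single bond, and in the product the radical centre stands on C2. Which groups lie near the reacting atoms? On the other side of the oxygen-bearing carbon you find the carbon that holds the pyridine ring and the amine nitrogen, and the methoxy group stands across the ring from that oxygen.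

Now you can ask two questions. How close are C8 and C7 at the saddle? And how much has the C8-C2 bond stretched there? The computed structure shows C8-C7 of length 2.33 Å at the saddle, beside a C8-C2 separation of 1.34 Å in the transition structure. Compare a C8-C2 distance of 1.32 Å at the reactant end. Compare also a C8-C7 distance of 1.51 Å at the product end of the path, with a C8-C2 length of 1.48 Å at the product end beside it.

What is the barrier, and where does the step finish? For the energies, the measure is gas-phase electronic energy, from the reactant-side minimum. Structures and energies rest on a neural network potential, OrbMol v2. The ring closure has a barrier of 8.0 kcal/mol. On the product side stands a -37.8 kcal/mol reaction energy, from start to end of the path. The path was traced from one starting conformer. The potential was trained to match ωB97M-V with def2-TZVPD.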